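Seeing `CC1=C(O)C[CH2:9][CH:7]=[N:2]1>>C/C(=C(\O)C[CH3:9])[N+:2]#[C-:7]`, the forecaster pictured the reverse of an isocyanide carbon inserting into a carbon-hydrogen bond.

The drawing fixes what can be read without any calculation. On the left stands a six-membered ring of five carbons and N2, in which C7 carries H7 and is double-bonded to N2, and C9 is the ring methylene next to C7. On the right the ring is open: N2 is triple-bonded to C7, which ends the chain as the isocyanide carbon, and C9 is the methyl end of an ethyl group. C9-H7 forms, C7-H7 and C9-C7 break, and C7-N2 rises to a triple bond.

What would somebody expect from the structures alone? The forecaster pictured a tight three-centre arrangement at the transition state, with H7 sliding between C7 and C9. It reasoned that the imine double bond and the ring would be given up for a high-energy isocyanide. The forecaster concluded that the step should cost energy overall and that the transition state should be late. It expected C9-C7 to be well stretched at that point and C9-H7 to be already fairly short. The forecaster argued that an unassisted three-centre hydrogen transfer would fix the height of the barrier and that nothing among the substituents would offer a cheaper route.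

Each of these claims needs its own check, and the first question is what kind of point has been found. The optimised structure has a single imaginary frequency of 1401i cm-1, and the path has a single stage. Which motion carries that frequency? Of the stretching of the three forming and breaking bonds in the imaginary mode, C9-H7 makes up 93%.

Next, the position of the migrating hydrogen. How far has H7 left C7? The path shows C7-H7 at 1.10 Å at the reactant end of the path, and then C7-H7 at 1.11 Å at the transition state. How near has it come to C9? The same structure has C9-H7 at 1.71 Å. The forecast of 1.40 Å for C9-H7 came out 0.31 Å too short. The finished bond appears as C9-H7 at 1.10 Å at the product end of the path.

The ring bond comes under test now. The path shows C9-C7 at 1.51 Å at the reactant end of the path, and then C9-C7 at 2.17 Å at the transition state. The forecast of 2.15 Å for C9-C7 came out 0.02 Å too short, which counts as a hit.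

Lengths leave a question open: how much bonding remains at that point? By bond order is meant the Wiberg bond order in the IAO basis, by charge the IAO charge, at B3LYP-D3(BJ)/def2-SVP. The computed structure has C9-H7 with a bond order of 0.12 at the transition state, C7-H7 with a bond order of 0.80 and C9-C7 with a bond order of 0.65. Alongside them stands C7-N2 with a bond order of 2.12.

How far has each bond travelled between its two ends? C9-H7 stands at 12% of its change in bond order; C7-H7 stands at 14% of its change in bond order; C9-C7 stands at 36% of its change in bond order. Put side by side, at the transition state, C9-H7 is less advanced than C9-C7, and C9-C7 is further along than C7-H7 at the transition state. The three forming and breaking bonds have made 21% of their change in bond order on average at the transition state. The blind forecast that the transition state would be late does not hold: the transition state is early.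

What of the charges on the atoms between which H7 travels? The calculation has a charge of 0.13 e on H7 at the reactant end of the path, and then a charge of 0.25 e on H7 at the transition state. For the receiving carbon it has a charge of -0.27 e on C9 at the reactant end of the path, and then a charge of -0.39 e on C9 at the transition state.

That leaves the energy, and the convention has to be clear. The level is ωB97M-V/def2-TZVP//B3LYP-D3(BJ)/def2-SVP in the gas phase and the energies are given in electronic energy, unless something else is named; a barrier is counted from the minimum at the reactant end of the path. What separates the two ends? The computed answer is a reaction energy in electronic energy between the minima at the two ends of the path at ωB97M-V/def2-TZVP//B3LYP-D3(BJ)/def2-SVP in the gas phase that comes to 16.9 kcal/mol. And how high is the climb between them? The calculation gives a barrier of 90.6 kcal/mol in electronic energy above the minimum at the reactant end of the path at ωB97M-V/def2-TZVP//B3LYP-D3(BJ)/def2-SVP in the gas phase. The blind forecast of 64.0 kcal/mol for the barrier in electronic energy above the minimum at the reactant end of the path at ωB97M-V/def2-TZVP//B3LYP-D3(BJ)/def2-SVP in the gas phase came out 26.6 kcal/mol too low.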